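Question: for the cycloaddition `Cl[C:3]([CH:9]=[CH2:8])=[CH2:6].O=C/[CH:4]=[CH:7]/c1ccco1>>O=C[C@@H:4]1[CH2:8][CH:9]=[C:3](Cl)[CH2:6][C@H:7]1c1ccco1`, how does the calculated barrier depend on the level at which the energy is evaluated?

Answer. Start with the groups on the reacting atoms. In the diene `Cl[C:3]([CH:9]=[CH2:8])=[CH2:6]`, C3 carries the chlorine atom and is bonded to C9 and to the methylene end C6; C9 bears a hydrogen and is bonded to the other methylene end, C8. In the second molecule, `O=C/[CH:4]=[CH:7]/c1ccco1`, C4 carries the aldehyde group and C7 carries the furyl ring, and these two groups stand trans across the double bond. In the product `O=C[C@@H:4]1[CH2:8][CH:9]=[C:3](Cl)[CH2:6][C@H:7]1c1ccco1` the aldehyde-bearing C4 is joined to C8, and the furyl-bearing C7 is joined to C6, the methylene carbon next to the chlorinated C3.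

From this the bond changes can be read. C8-C4 forms and C6-C7 forms. C8-C9 drops to a single bond, C3-C6 drops to a single bond, and C4-C7 drops to a single bond. C9-C3 rises to a double bond. The product is a cyclohexene with the chlorine on its double bond.

At the saddle point the reacting atoms form a ring of six atoms; the diene is s-cis and the approach is endo. The saddle point and the minima on both sides were optimised at B3LYP-D3(BJ)/def2-SVP in the gas phase, and every other level is a single-point energy on those structures.

What is open: how high is the barrier, and by how much does the number differ when the energy is taken at another level? On conventions: barriers are counted from the separated molecules; unless something else is named they are given in electronic energy, in the gas phase, at B3LYP-D3(BJ)/def2-SVP.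

The shifts come before the barriers. Keeping the basis set of the geometry, in electronic energy in the gas phase, the change from B3LYP-D3(BJ)/def2-SVP to PBE0-D3(BJ)/def2-SVP//B3LYP-D3(BJ)/def2-SVP lowers the barrier, counted from the separated molecules, by 1.9 kcal/mol. Next are two levels that share a functional name and differ in basis set. For one of them, in electronic energy in the gas phase, the change from B3LYP-D3(BJ)/def2-SVP to M06-2X/6-31G(d)//B3LYP-D3(BJ)/def2-SVP raises the barrier, counted from the separated molecules, by 1.4 kcal/mol. For the other, in electronic energy in the gas phase, the change from B3LYP-D3(BJ)/def2-SVP to M06-2X/def2-TZVP//B3LYP-D3(BJ)/def2-SVP raises the barrier, counted from the separated molecules, by 5.5 kcal/mol. For the remaining level, in electronic energy in the gas phase, the change from B3LYP-D3(BJ)/def2-SVP to ωB97X-D/6-311+G(d,p)//B3LYP-D3(BJ)/def2-SVP raises the barrier, counted from the separated molecules, by 5.5 kcal/mol.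

Now the barriers themselves. At the geometry's own level the calculation finds a barrier of 13.5 kcal/mol in electronic energy above the separated molecules at B3LYP-D3(BJ)/def2-SVP in the gas phase. The single points then yield a barrier of 11.5 kcal/mol in electronic energy above the separated molecules at PBE0-D3(BJ)/def2-SVP//B3LYP-D3(BJ)/def2-SVP in the gas phase. After that comes a barrier of 14.9 kcal/mol in electronic energy above the separated molecules at M06-2X/6-31G(d)//B3LYP-D3(BJ)/def2-SVP in the gas phase. With the other basis set the result is a barrier of 18.9 kcal/mol in electronic energy above the separated molecules at M06-2X/def2-TZVP//B3LYP-D3(BJ)/def2-SVP in the gas phase. The list closes with a barrier of 19.0 kcal/mol in electronic energy above the separated molecules at ωB97X-D/6-311+G(d,p)//B3LYP-D3(BJ)/def2-SVP in the gas phase.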